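Start with what the forecaster could see, and what it could not. It had the drawn structures in front of it, the bonds that change, the level and the medium, and it had no number of the calculation. You have the same drawing now: `C[N-:1][N+:7]#[C:3]C(F)(F)F.CCC(=O)/[CH:8]=[CH:9]\C>>CCC(=O)[C@@H:8]1[N:1](C)[N:7]=[C:3](C(F)(F)F)[C@@H:9]1C`. As drawn, from left to right, this step is a 1,3-dipolar cycloaddition of a nitrile imine to an alkene. Partner A is `C[N-:1][N+:7]#[C:3]C(F)(F)F`, which bears N1, C3 and N7, and partner B is `C/[CH:9]=[CH:8]\C(=O)CC`, which bears C8 and C9.

Read the structures with me, since you can do this part with a pencil. N1 carries a methyl group and a formal negative charge, N7 carries a formal positive charge, and C3 carries the trifluoromethyl group, with a triple bond drawn between N7 and C3. On the other molecule a double bond joins C8 and C9, C8 bears the ketone carbonyl group and C9 bears a methyl group. What has to happen? C3-C9 forms and N1-C8 forms, so two new bonds close a ring. The product ring has five atoms, N1, N7, C3, C9 and C8, and C9-C8 drops to a single bond while C3-N7 drops from a triple to a double bond.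

Now follow the forecaster. The forecaster reasoned that the trifluoromethyl group would pull electron density away from C3 and make that carbon the electrophilic end of partner A. The forecaster expected N1 to be the nucleophilic end. The forecaster thought that partner B should be polarized the opposite way. The forecaster judged C9 to be the electron-poor carbon and C8 the comparatively rich one. The forecaster mistook C3-C9 for a match of rich to poor, though by its own assignments that bond joins two electron-poor carbons, and so expected C3-C9 to be the shorter of the two forming bonds at the transition state, with N1-C8 noticeably longer. It guessed a figure for each.

And the height of the barrier? The forecaster reasoned that the dipole would have to bend. The forecaster expected both partners to lose some conjugation as they pyramidalize. The forecaster assumed that the barrier would also include the cost of separating from a prereactive complex. The forecaster inferred a barrier from these costs.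

What should the transition state look like? The forecaster expected both forming bonds to stay long and the carbon skeletons to be only beginning to pyramidalize. The forecaster concluded that the transition state should lie early on the path to the product.

Turn now to the calculation, and take its conventions first: here the level is ωB97M-V/def2-TZVP//B3LYP-D3(BJ)/def2-SVP in the gas phase, energies are told in electronic energy and a barrier is measured from the complex of the two partners, save where something else is named. How many stages does the path have? The path runs in one stage. How high is the climb? One set of structures, the saddle point and the minima on both sides as optimised at B3LYP-D3(BJ)/def2-SVP, gives a barrier in electronic energy above the complex of the two partners in the gas phase of 5.9 kcal/mol at B3LYP-D3(BJ)/def2-SVP, 8.7 kcal/mol at M06-2X/6-311+G(d,p), 8.9 kcal/mol at ωB97X-D/6-311+G(d,p), 7.9 kcal/mol at ωB97X-D/def2-SVP and 8.9 kcal/mol at ωB97M-V/def2-TZVP. The blind forecast of 13.0 kcal/mol for the barrier in electronic energy above the complex of the two partners at ωB97M-V/def2-TZVP//B3LYP-D3(BJ)/def2-SVP in the gas phase proved 4.1 kcal/mol too high. Across the whole path, the calculation has a -68.2 kcal/mol reaction energy in electronic energy between the minima at the two ends of the path at ωB97M-V/def2-TZVP//B3LYP-D3(BJ)/def2-SVP in the gas phase.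

Look next at the frontier orbitals. Which pairing offers the closer match? The gap from the HOMO of partner A to the LUMO of partner B at B3LYP-D3(BJ)/def2-SVP, 5.5 eV, and the gap from the HOMO of partner B to the LUMO of partner A at B3LYP-D3(BJ)/def2-SVP, 5.4 eV, are about the same.

Now take the forming bonds one at a time. The optimised structures show C3-C9 measuring 1.52 Å at the product end of the path and C3-C9 measuring 2.31 Å at the transition state. The forecast of 2.20 Å for C3-C9 proved 0.11 Å too short, which counts as a hit. The other forming bond has N1-C8 measuring 1.47 Å at the product end of the path and N1-C8 measuring 2.48 Å at the transition state. On this distance, the forecast of 2.50 Å for N1-C8 proved 0.02 Å too long, which counts as a hit.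

Lengths are one measure, and you can also count electrons shared between atoms. By bond order is meant the Wiberg bond order in the IAO basis, by charge the IAO charge, at B3LYP-D3(BJ)/def2-SVP. The saddle point has a C3-C9 bond order of 0.26 at the transition state and an N1-C8 bond order of 0.16. What of the bonds that the partners bring with them? There you find a C3-N7 bond order of 2.00, a C9-C8 bond order of 1.61 and an N1-N7 bond order of 1.55.

How far has each forming bond come? C3-C9 has covered 25% of the way to its product bond order, and N1-C8 has covered 16% of the way to its product bond order. The two forming bonds have made 21% of their change in bond order on average, and the calculation adds a synchronicity of 0.78 at the transition state. Where on the path does that place the saddle point? The blind forecast that the transition state would be early holds: this is an early transition state.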